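`Fc1ccc([N:9]=[N+:1]=[N-:7])cc1.CO[C:3]#[C:5]C`

Bonds for this step: N9-C3 forms and N7-C5 forms. That is all the making, and as drawn no bond breaks outright.

The two molecules are the azide `Fc1ccc([N:9]=[N+:1]=[N-:7])cc1` and the alkyne `CO[C:3]#[C:5]C`. N9 is the azide nitrogen attached to the fluorophenyl ring, N1 is the middle nitrogen with the formal positive charge, N7 is the terminal one with the formal negative charge. On the alkyne, C3 bears the methoxy group and C5 bears the methyl group. So the aryl-bearing nitrogen ends up beside the methoxy carbon, and the terminal nitrogen beside the methyl carbon. The product is `CO[c:3]1[n:9](-c2ccc(F)cc2)[n:1][n:7][c:5]1C`. At the saddle point the reacting atoms N9, N1, N7, C5 and C3 form a ring of five atoms.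

Note to self on how the numbers were made: the saddle point and the minima on both sides were optimised at B3LYP-D3(BJ)/def2-SVP in the gas phase, and the remaining levels are single points on those structures.

Questions I want answered for this saddle point. How high is the barrier at the level of the geometries? What does each of the remaining levels give for it, and by how much is each number shifted?

Convention before any energy: barriers are counted from the complex of the two partners; unless something else is named they are given in electronic energy, in the gas phase, at B3LYP-D3(BJ)/def2-SVP.

For the climb from the complex to the saddle point the calculation gives a barrier of 21.2 kcal/mol in electronic energy above the complex of the two partners at B3LYP-D3(BJ)/def2-SVP in the gas phase. Across the whole step it finds a reaction energy in electronic energy between the minima at the two ends of the path at B3LYP-D3(BJ)/def2-SVP in the gas phase that comes to -67.3 kcal/mol.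

Now the single points, going by name. Same basis set, dispersion term left out: the result is a barrier of 20.3 kcal/mol in electronic energy above the complex of the two partners at B3LYP/def2-SVP//B3LYP-D3(BJ)/def2-SVP in the gas phase. As for the shift, in electronic energy in the gas phase, the change from B3LYP-D3(BJ)/def2-SVP to B3LYP/def2-SVP//B3LYP-D3(BJ)/def2-SVP moves the barrier, counted from the complex of the two partners, by 0.9 kcal/mol, which counts as about the same.

Dispersion term kept, basis set exchanged: here comes a barrier of 20.1 kcal/mol in electronic energy above the complex of the two partners at B3LYP-D3(BJ)/6-31G(d)//B3LYP-D3(BJ)/def2-SVP in the gas phase. Against the starting level, in electronic energy in the gas phase, the change from B3LYP-D3(BJ)/def2-SVP to B3LYP-D3(BJ)/6-31G(d)//B3LYP-D3(BJ)/def2-SVP lowers the barrier, counted from the complex of the two partners, by 1.1 kcal/mol.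

Both changes made: the single points yield a barrier of 19.2 kcal/mol in electronic energy above the complex of the two partners at B3LYP/6-31G(d)//B3LYP-D3(BJ)/def2-SVP in the gas phase. For this pair, in electronic energy in the gas phase, the change from B3LYP-D3(BJ)/def2-SVP to B3LYP/6-31G(d)//B3LYP-D3(BJ)/def2-SVP lowers the barrier, counted from the complex of the two partners, by 2.0 kcal/mol.

The remaining level differs in both parts of its name, and it returns a barrier of 27.8 kcal/mol in electronic energy above the complex of the two partners at M06-2X/def2-TZVP//B3LYP-D3(BJ)/def2-SVP in the gas phase. Its reaction energy enters my notes as a reaction energy in electronic energy between the minima at the two ends of the path at M06-2X/def2-TZVP//B3LYP-D3(BJ)/def2-SVP in the gas phase that comes to -66.2 kcal/mol. For the barrier, in electronic energy in the gas phase, the change from B3LYP-D3(BJ)/def2-SVP to M06-2X/def2-TZVP//B3LYP-D3(BJ)/def2-SVP raises the barrier, counted from the complex of the two partners, by 6.6 kcal/mol.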